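`CC(C)C/[CH:2]=[CH:4]/[CH2:5][SiH:8](C)C>>CC(C)C[C@H:2]([CH:4]=[CH2:5])[SiH:8](C)C`

`C[SiH:8](C)[CH2:5]/[CH:4]=[CH:2]/c1ccccn1>>C[SiH:8](C)[C@@H:2](c1ccccn1)[CH:4]=[CH2:5]`

Read from left to right, both reactions drawn here are of one class: each is a 1,3-silyl shift of an allylsilane.

One change between the two structures: the group on C2, isobutyl in the isobutyl member and 2-pyridyl in the 2-pyridyl member. Everything else in the drawings is shared. Each reactant is an open chain with a carbon-carbon double bond between C2 and C4, drawn trans. C4 is joined to the methylene carbon C5, and C5 carries the silicon atom Si8. Si8 has one hydrogen and two methyl groups, and these stay on it throughout. The isobutyl group is a branched chain of four carbons, attached through its methylene carbon. The 2-pyridyl group is a six-membered ring with one nitrogen atom, attached through the ring carbon next to that nitrogen.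

In both reactions Si8-C2 forms and Si8-C5 breaks, so the silicon ends up at the other end of the three-carbon unit. C4-C2 drops to a single bond, and C5-C4 rises to a double bond. The changed group sits directly on C2, an atom that gains a bond. In each product C2 is a stereocentre as drawn, carrying hydrogen, Si8, the changed group and a vinyl group made of C4 and C5, with C5 now a terminal methylene.

All barriers here are electronic energies from one level, B3LYP-D3(BJ)/def2-SVP; one set of geometries, from the gas phase, serves both media; gaps of 1.0 kcal/mol or less are left uncalled; both members' barriers are counted from the reactant at its lowest located minimum.

The isobutyl member's barrier stands at 51.3 kcal/mol and the 2-pyridyl member's at 45.4 kcal/mol in the gas phase; between the two lies a gap of 5.9 kcal/mol, the 2-pyridyl member being the lower.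

In a conductor-like polarizable continuum model of acetonitrile, the isobutyl member has a barrier of 50.7 kcal/mol and the 2-pyridyl member one of 44.9 kcal/mol; the 2-pyridyl member's is the lower by 5.8 kcal/mol.

Between the gas phase and the conductor-like model of acetonitrile the two barriers move by -0.6 kcal/mol (the isobutyl member) and -0.5 kcal/mol (the 2-pyridyl member); the 2-pyridyl member's barrier less the isobutyl member's makes a gap of -5.9 kcal/mol before the change and of -5.8 kcal/mol after, a move of 0.1 kcal/mol.

Among 245 counted pairs that 186 reactions of the class form, 1.1 kcal/mol is the median size of a barrier's move and 0.3 kcal/mol that of a gap's; eight of ten gaps move by 0.9 kcal/mol or less; 158 of the pairs have a gap that is called in the gas phase: in the conductor-like model of acetonitrile the order is kept in 152 of these, turned round in none and too close to call in 6; the count takes in this pair too.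

Should a further pair of this class come up, what the gap is in the gas phase serves as the estimate in the conductor-like model of acetonitrile, and eight of ten stay within 0.9 kcal/mol of that; a single barrier is another matter: its median move, 1.1 kcal/mol, is at least twice the gap's, 0.3 kcal/mol; none of these numbers says how accurate the continuum model is.

For this pair the gap's move is 0.1 kcal/mol: within the 0.9 kcal/mol that covers eight cases of ten; and the order stands: the lower barrier is the 2-pyridyl member's in the gas phase and in the conductor-like model of acetonitrile.

How often such an estimate holds was counted on some computed cases of the class; for further cases it may hold less often.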